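At the reactant end of the path there is one open chain and no ring in it. Drawn from left to right, the step is `CO/[CH:1]=[CH:3]/COC/[CH:2]=[C:7](\C(F)(F)F)[CH:5]=[CH2:9]>>CO[C@H:1]1[CH2:9][CH:5]=[C:7](C(F)(F)F)[C@H:2]2COC[C@@H:3]21`. The step drawn here, read from left to right, is an intramolecular Diels-Alder reaction.

Read the chain along its labels. C1 carries a methoxy group and is double-bonded to C3. From C3 a tether of three atoms, a methylene, an oxygen and a second methylene, runs to C2. C2 is double-bonded to C7. C7 bears the trifluoromethyl group and is joined to C5, and C5 is double-bonded to the methylene end C9. The four carbons C2, C7, C5 and C9 make up the diene, with C2 and C9 as its two ends, and C1 and C3 are the two carbons of the other double bond.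

The right side of the arrow holds a six-membered carbon ring fused to a five-membered ring that contains the oxygen. The methoxy group and the trifluoromethyl group both stay on the six-membered ring. Two bonds form to get there: C9-C1 and C2-C3. C5-C7 rises to a double bond in the drawing, while C9-C5, C7-C2 and C1-C3 each drop to a single bond.

Three things stay open: where the atoms stand on the way, where the top of the climb lies and how high it is. From here on, unless something else is named, an energy here is an electronic energy at B3LYP-D3(BJ)/def2-SVP in the gas phase, and a barrier is counted from the minimum at the reactant end of the path. Likewise, bond orders are Wiberg bond orders in the IAO basis and charges are IAO charges.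

Take the gaps C9-C1 and C2-C3, the two bonds that have to close. 4% into the stretch of the path in which the bonds change, the electronic energy at B3LYP-D3(BJ)/def2-SVP in the gas phase stands at 12.5 kcal/mol above the minimum at the reactant end of the path; C9-C1 is 2.82 Å long (bond order 0.05), C2-C3 is 2.50 Å long (0.08).

Where does the transition state lie? The transition state comes at 43% of the stretch of the path in which the bonds change. How far have the bond changes come there? Judged by how far the bond changes have come, the transition state is early.

How high is the climb? The calculation gives a barrier in electronic energy above the minimum at the reactant end of the path at B3LYP-D3(BJ)/def2-SVP in the gas phase that comes to 21.9 kcal/mol. Beside it stands a barrier in electronic energy above the minimum at the reactant end of the path at ωB97M-V/def2-TZVP//B3LYP-D3(BJ)/def2-SVP in the gas phase that comes to 26.7 kcal/mol.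

Along the path the bonds change in one stage. Where the rings meet at C2-C3, the saddle point has a trans ring fusion.

What do C9-C1 and C2-C3 look like once the saddle point is passed? 97% into the stretch of the path in which the bonds change, the electronic energy at B3LYP-D3(BJ)/def2-SVP in the gas phase stands at 15.6 kcal/mol below the minimum at the reactant end of the path; C9-C1 is 1.74 Å long (bond order 0.89), C2-C3 is 1.57 Å long (0.94). At 97% of that stretch the path is not yet at its end: the energy there lies 16.9 kcal/mol above the minimum at the product end of the path. For the step, the calculation finds a reaction energy in electronic energy between the minima at the two ends of the path at B3LYP-D3(BJ)/def2-SVP in the gas phase that comes to -32.5 kcal/mol.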